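In `CO[C:5](=[CH2:1])[N-:6][N+:3]#[C:4]C(C)C>>CO[C:5]1=[N:6][N:3]=[C:4](C(C)C)[CH2:1]1`, a methoxy group sits on C5 and an isopropyl group on C4, while C1 is a methylene end. The chain runs from C1 through C5, N6 and N3 to C4. The step drawn here, read from left to right, is a 1,5-electrocyclisation of an N-vinyl nitrile imine. On the right stands `COC1=NN=C(C(C)C)C1`, a ring of five atoms.

The one bond that has to form is C4-C1, joining the two ends of the chain. C5-C1 drops to a single bond, N6-C5 rises to a double bond, and C4-N3, drawn triple on the left, is drawn double on the right. By bond order is meant the Wiberg bond order in the IAO basis, by charge the IAO charge. The formal charges sit on N6, negative, and N3, positive, with none on C4 or C1. Three questions stand open: how far has C4-C1 closed at the saddle point, how much have the neighbouring bonds moved by then, and does charge pass between the two carbons that join?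

The calculation finds a C4-C1 distance of 2.49 Å at the transition state and C4-C1 with a bond order of 0.29. C4-C1 stands at 23% of its change in bond order. For scale, the closed ring has a C4-C1 distance of 1.51 Å at the product end of the path. Around the new contact stand N6-C5 with a bond order of 1.26 at the transition state, C5-C1 with a bond order of 1.48 and C4-N3 with a bond order of 2.09. Alongside them stands N6-N3 with a bond order of 1.32, a bond drawn single on both sides. The saddle point is early, and along the path the bonds change in one stage.

Now the charges on the two joining carbons. The chain starts from C4 with a charge of 0.00 e at the reactant end of the path and C1 with a charge of -0.45 e. Next come C4 with a charge of 0.07 e at the transition state and C1 with a charge of -0.44 e.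

How high is the climb, and where does the step end? Unless something else is named, barriers are counted from the reactant at its lowest located minimum and given in enthalpy, in the gas phase, at B3LYP-D3(BJ)/def2-SVP. The calculation gives a barrier of 12.2 kcal/mol in enthalpy above the reactant at its lowest located minimum at B3LYP-D3(BJ)/def2-SVP in the gas phase. The step ends with a -43.8 kcal/mol reaction energy in enthalpy between the reactant and the product, each at its lowest located minimum at B3LYP-D3(BJ)/def2-SVP in the gas phase. For steps of this kind the more reliable ωB97M-V/def2-TZVP puts the reaction energy about 12 kcal/mol lower than B3LYP-D3(BJ)/def2-SVP does, which would make it about -56 kcal/mol in enthalpy for this step.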